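Start with the groups that sit on the reacting atoms, and you read those straight off the drawing: `CC/[CH:8]=[N+:9](/C)[CH2-:6].c1cc([C:3]#[CH:5])ccn1>>CC[C@H:8]1[N:9](C)[CH2:6][CH:5]=[C:3]1c1ccncc1`. As drawn, from left to right, this step is a 1,3-dipolar cycloaddition of an azomethine ylide to an alkyne. What does the left side hold? The first molecule, `[CH2-:6]/[N+:9](C)=[CH:8]\CC`, is the ylide: a chain C8, N9, C6 with a formal plus charge on N9 and a formal minus charge on C6. C8 carries an ethyl group and one hydrogen, N9 a methyl group, and C6 two hydrogens. The second molecule, `[CH:5]#[C:3]c1ccncc1`, is the alkyne: C3 is bonded to a pyridine ring, at the ring carbon opposite the ring nitrogen, and C5, the alkyne's end, carries one hydrogen. And the right side? You have one molecule, `CC[C@@H:8]1[C:3](c2ccncc2)=[CH:5][CH2:6][N:9]1C`, a dihydropyrrole, whose ring of five atoms runs C8, N9, C6, C5, C3. Which bonds are new? C8-C3 forms and C6-C5 forms. Which are gone? No pair of atoms comes apart, but C8-N9 drops to a single bond and C3-C5 drops to a double bond. In the product N9 is neutral, C6 is a methylene group, and C8 is a stereocentre, with the ethyl group, its hydrogen, N9 and C3 around it. Electronic energies in the gas phase are used throughout; reaction energies are differences between the separate, relaxed molecules of the two sides; the two levels differ in how the energy is computed, not in the structures: the geometries are those of B3LYP-D3(BJ)/def2-SVP. From B3LYP/def2-SVP to B3LYP-D3(BJ)/def2-SVP this step's reaction energy goes from -76.8 kcal/mol to -86.4 kcal/mol: a shift of -9.6 kcal/mol. Among the 482 steps counted for this class, shifts run from -9.2 kcal/mol to -6.0 kcal/mol in eight cases of ten, with a median of -7.4 kcal/mol; among those counted, this step lies under that span. For a further step in this class, its reaction energy at B3LYP/def2-SVP less 7.4 kcal/mol stands for the one at B3LYP-D3(BJ)/def2-SVP, give or take 1.8 kcal/mol, as far as that span reaches from the median; what the margin covers is the shift's spread among the counted steps, not the error of either level. For this step the rule yields -76.8 kcal/mol less 7.4 kcal/mol, that is -84.2 kcal/mol, against -86.4 kcal/mol at B3LYP-D3(BJ)/def2-SVP; the difference, 2.2 kcal/mol, is outside the margin.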